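Question: how high is the barrier of the step `[CH4:3].[H]/[N:6]=[CH:4]/[N:2]=[C:1]=C>>C=[C:1](/[N:2]=[CH:4]\[NH2:6])[CH3:3]` at each level of theory applied to one set of optimised structures?

Two bonds form, C3-C1 and N6-H3, and one breaks, C3-H3. Methane is the partner that is split: its carbon C3 goes to C1 and its hydrogen H3 goes to N6. The other partner carries the chain N6, C4, N2, C1, and the bonds along that chain change as well. N6-C4 drops to a single bond, C4-N2 rises to a double bond, and C1-N2 drops to a single bond. C1 keeps its double bond to the methylene end, and N6 ends up with two hydrogens. All of this belongs to the same step. At the saddle point the reacting atoms C3, H3, N6, C4, N2 and C1 form a ring of six atoms.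

The saddle point and the minima on both sides were optimised at B3LYP-D3(BJ)/def2-SVP in the gas phase. Every other level is a single point on those structures. Two questions are open. How high is the barrier at the level of the optimisation? How far, and in which direction, does each other level stand from it?

Unless something else is named, an energy here is an electronic energy at B3LYP-D3(BJ)/def2-SVP in the gas phase, and a barrier is counted from the separated molecules. For the optimised saddle point, the calculation finds a barrier of 37.0 kcal/mol in electronic energy above the separated molecules at B3LYP-D3(BJ)/def2-SVP in the gas phase.

First comes the level that differs from the one of the optimisation by its dispersion term alone. On the same geometries the step has a barrier of 41.7 kcal/mol in electronic energy above the separated molecules at B3LYP/def2-SVP//B3LYP-D3(BJ)/def2-SVP in the gas phase. As for the term itself, at B3LYP-D3(BJ)/def2-SVP, in electronic energy, the D3(BJ) dispersion term lowers the barrier, counted from the separated molecules, by 4.7 kcal/mol.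

The next level brings a new method and a new basis set. On the same geometries the step now has a barrier of 42.2 kcal/mol in electronic energy above the separated molecules at M06-2X/def2-TZVP//B3LYP-D3(BJ)/def2-SVP in the gas phase. Against the level of the optimisation, going from B3LYP-D3(BJ)/def2-SVP to M06-2X/def2-TZVP//B3LYP-D3(BJ)/def2-SVP, in electronic energy in the gas phase, raises the barrier, counted from the separated molecules, by 5.2 kcal/mol.

The remaining level keeps that basis set and brings another method. On the same geometries once more, the step has a barrier of 42.8 kcal/mol in electronic energy above the separated molecules at ωB97M-V/def2-TZVP//B3LYP-D3(BJ)/def2-SVP in the gas phase. Against the level of the optimisation once more, going from B3LYP-D3(BJ)/def2-SVP to ωB97M-V/def2-TZVP//B3LYP-D3(BJ)/def2-SVP, in electronic energy in the gas phase, raises the barrier, counted from the separated molecules, by 5.8 kcal/mol.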